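I look at the drawing before anything else: `CCC[C:2]#[N+:1][S-:9].C[C:8](C)=[CH2:3]>>CCC[C:2]1=[N:1][S:9][C:8](C)(C)[CH2:3]1`. A propyl chain sits on C2. N1 carries a formal positive charge and S9 a formal negative one. S9 is the terminal atom, joined only to N1. On the other molecule, C8 bears two methyl groups. C3 is a bare methylene end.

As drawn, from left to right, this step is a 1,3-dipolar cycloaddition of a nitrile sulfide to an alkene.

Partner A is `CCC[C:2]#[N+:1][S-:9]`, which bears N1, C2 and S9, and partner B is `[CH2:3]=[C:8](C)C`, which bears C3 and C8.

Now I list the changes. C2-C3 and S9-C8 are the two new bonds. C3-C8 drops to a single bond. C2-N1 goes from triple to double as drawn. The drawn product holds a five-membered ring. That list is settled, and I move on.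

What could one foresee from the structures alone? The forecaster reasoned that C3 would be the nucleophilic carbon and that C2 would be the electrophilic end. It expected C2-C3 to run ahead of S9-C8 at the transition state. The forecaster thought the two methyl groups on C8 would keep the approaching sulfur at a distance. It assumed that bonds to sulfur would be long anyway. The forecaster expected the carbon-carbon contact to be the short one and the sulfur contact to stay long. For the barrier, the forecaster reasoned that organizing the two partners into a cycle would carry an entropic penalty in free energy. It expected the methyl groups on C8 to add to that barrier.

I take the saddle point next. The path runs in one stage, with a single imaginary frequency of 371i cm-1. The optimised structure has lengths of 2.19 Å for C2-C3 and 2.87 Å for S9-C8 at the transition state. The forecast of 2.18 Å for C2-C3 is 0.01 Å shorter than the calculated value and counts as a hit. For the sulfur contact, the forecast of 2.60 Å for S9-C8 is 0.27 Å shorter than the calculated value. For scale, the calculation has C2-C3 at 1.52 Å at the product end of the path and S9-C8 at 1.88 Å.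

Lengths alone leave me short of a position on the path, so I need a second measure. By bond order is meant the Wiberg bond order in the IAO basis, by charge the IAO charge, at B3LYP-D3(BJ)/def2-SVP. How far has each new bond come? C2-C3 stands at 30% of its change in bond order at the transition state, and S9-C8 stands at 23% of its change in bond order. On average the two forming bonds stand at 27% of their change in bond order, and the saddle point is early. The two drawn multiple bonds show C2-N1 with a bond order of 2.19 at the transition state and C3-C8 with a bond order of 1.61. As for the two new bonds set against each other, the blind forecast that C2-C3 would be further along than S9-C8 at the transition state has the numbers leaning in its favour: they put C2-C3 ahead, though not by enough on every measure for a firm call.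

Now the energy, and I fix the convention. Barriers are counted from the complex of the two partners; unless something else is named they are given in free energy (harmonic, 1 atm), in the gas phase, at ωB97M-V/def2-TZVP//B3LYP-D3(BJ)/def2-SVP. How high is the step? The calculation puts it at a barrier in free energy (harmonic, 1 atm) above the complex of the two partners at ωB97M-V/def2-TZVP//B3LYP-D3(BJ)/def2-SVP in the gas phase that comes to 19.7 kcal/mol. The blind forecast of 21.0 kcal/mol for the barrier in free energy (harmonic, 1 atm) above the complex of the two partners at ωB97M-V/def2-TZVP//B3LYP-D3(BJ)/def2-SVP in the gas phase lies 1.3 kcal/mol over the calculated value and counts as a hit.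

What does it cost to bend each partner into shape? The electronic distortion energy of partner A at B3LYP-D3(BJ)/def2-SVP in the gas phase, 14.8 kcal/mol, is larger than that of partner B, 6.7 kcal/mol. The 14.8 kcal/mol of electronic energy to distort partner A, the 6.7 kcal/mol of electronic energy to distort partner B and the electronic interaction energy of -15.5 kcal/mol between them add up to the barrier of 6.0 kcal/mol in electronic energy above the separated molecules at B3LYP-D3(BJ)/def2-SVP in the gas phase.

Which frontier pair lies closer? The gap from the HOMO of partner A to the LUMO of partner B at B3LYP-D3(BJ)/def2-SVP, 6.2 eV, is smaller than the gap from the HOMO of partner B to the LUMO of partner A at B3LYP-D3(BJ)/def2-SVP, 6.5 eV.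

Where does the step end? The ring closes with a reaction energy of -36.5 kcal/mol in free energy (harmonic, 1 atm) between the minima at the two ends of the path at ωB97M-V/def2-TZVP//B3LYP-D3(BJ)/def2-SVP in the gas phase.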